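Notes for later: one step, forecast first, calculation second.

To the forecaster, the first thing to look at was the six-membered carbon ring in this step: `COC(=O)[C@:8]12[CH:9]=[CH:7][C@H:10]([C:6](=O)[O:11]1)[C:4](OC)=[CH:2]2>>COC(=O)[c:8]1[cH:9][cH:7][cH:10][c:4](OC)[cH:2]1.O=[C:6]=[O:11]`. As drawn, from left to right, this step is a retro-Diels-Alder loss of carbon dioxide from the bicyclic adduct of a 2-pyrone and an alkyne.

Reading the left side atom by atom: C8 carries the ester group and is tied to O11, C10 carries one hydrogen and is tied to C6, and C4 carries the methoxy group. C6 and O11 make up the lactone bridge between C10 and C8, with a carbonyl oxygen on C6. C7-C9 and C4-C2 are drawn double. C10-C6 and C8-O11 are the two bonds that break. The bridge leaves as carbon dioxide, and the ring on the right is a benzene ring bearing the ester and the methoxy group.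

The forecaster reasoned that a ring already holding two double bonds would need only the loss of the bridge to become benzene. It reasoned that a new benzene ring and a very stable small molecule would make the step strongly downhill, and that this should ease the barrier. The forecaster judged both bridgehead bonds to be ordinary single bonds. It expected both to need substantial stretching while the ring flattened, and that stretching should be what the barrier pays for. Both distances at the saddle point were expected to end up well beyond their equilibrium lengths, with the carbon-carbon distance a little longer than the carbon-oxygen one. The forecaster thought that so exothermic a step should place the transition state before the midpoint of cleavage. The need to stretch both bonds enough to reach the benzene ring should pull it back, and the forecaster concluded that the transition state would be central.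

Now the calculation. For the energies, energies are given in electronic energy at ωB97M-V/def2-TZVP//B3LYP-D3(BJ)/def2-SVP in the gas phase, unless something else is named, and a barrier is counted from the minimum at the reactant end of the path. The step as a whole comes with a reaction energy in electronic energy between the minima at the two ends of the path at ωB97M-V/def2-TZVP//B3LYP-D3(BJ)/def2-SVP in the gas phase that comes to -51.0 kcal/mol. The climb to the saddle point comes out as a barrier of 15.3 kcal/mol in electronic energy above the minimum at the reactant end of the path at ωB97M-V/def2-TZVP//B3LYP-D3(BJ)/def2-SVP in the gas phase. The blind forecast of 28.0 kcal/mol for the barrier in electronic energy above the minimum at the reactant end of the path at ωB97M-V/def2-TZVP//B3LYP-D3(BJ)/def2-SVP in the gas phase was 12.7 kcal/mol too high.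

Next, the two breaking bonds, one at a time. The carbon-carbon one runs from C10-C6 at 1.55 Å at the reactant end of the path to C10-C6 at 1.68 Å at the transition state. The forecast of 2.20 Å for C10-C6 was 0.52 Å too long. The carbon-oxygen one runs from C8-O11 at 1.48 Å at the reactant end of the path to C8-O11 at 1.92 Å at the transition state. The forecast of 2.05 Å for C8-O11 was 0.13 Å too long, which counts as a hit.

What kind of saddle point is this? The optimised structure has a single imaginary frequency of 475i cm-1. The path runs in one stage. For everything from here on, charges are IAO charges and bond orders are Wiberg bond orders in the IAO basis, at B3LYP-D3(BJ)/def2-SVP. C8-O11 makes up 70% of the stretching of the two breaking bonds in the imaginary mode.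

Then a walk around the ring at the saddle point, starting from the bonds drawn double. These show a C7-C9 bond order of 1.78 at the transition state and a C4-C2 bond order of 1.56. The ring bonds at C8 show a C9-C8 bond order of 1.11 and a C8-C2 bond order of 1.19. Those at C10 show a C10-C7 bond order of 1.06 and a C10-C4 bond order of 1.04. The departing bridge itself has an O11-C6 bond order of 1.35.

How far have the two breaking bonds come? The bond order of C10-C6 at the transition state, 0.73, is larger than that of C8-O11, 0.45. C10-C6 stands at 19% of its change in bond order at the transition state, and C8-O11 stands at 48% of its change in bond order. On average the two breaking bonds stand at 34% of their change in bond order. The blind forecast that the transition state would be central does not hold: the saddle point is early.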